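`F[B-:3](F)([CH2:9][CH:4]=[CH2:6])[N+:7](Cc1ccco1)=[CH2:5]`

A: The bonds to make and break: C6-C5 forms and C9-B3 breaks in `F[B-:3](F)([CH2:9][CH:4]=[CH2:6])[N+:7](Cc1ccco1)=[CH2:5]>>F[B:3](F)[N:7](Cc1ccco1)[CH2:5][CH2:6][CH:4]=[CH2:9]`.

B: What else changes in the drawing?

A: C4-C9 rises to a double bond, C6-C4 drops to a single bond, and N7-C5 drops to a single bond. In the reactant, B3 bears a formal negative charge and N7 a formal positive one. In the product, both formal charges are gone. The two fluorines stay on B3, and the side chain with its five-membered ring stays on N7.

B: How would you name the step?

A: As drawn, from left to right, this step is a transfer of the allyl group from boron to the imine carbon within the adduct of an allylborane with an imine, over a ring of six, giving an aminoborane.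

B: Which atoms make up that ring?

A: B3, C9, C4, C6, C5 and N7, in that order. The calculation has them in a chair at the saddle point.

B: Then the open questions. How high is that saddle point, and from which zero is it quoted? Does the number stay put when the method changes? Where does the step end?

A: Here the level is ωB97M-V/def2-TZVP//B3LYP-D3(BJ)/def2-SVP in the gas phase, energies are told in electronic energy and a barrier is measured from the reactant at its lowest located minimum, save where something else is named. The calculated saddle point has a barrier of 8.6 kcal/mol at ωB97M-V/def2-TZVP//B3LYP-D3(BJ)/def2-SVP in the gas phase, in electronic energy, above the reactant at its lowest located minimum.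

B: Is there another starting point for the count?

A: The minimum at the reactant end of the path is one. Counted from there, the saddle point has a barrier of 8.6 kcal/mol at ωB97M-V/def2-TZVP//B3LYP-D3(BJ)/def2-SVP in the gas phase, in electronic energy, above the minimum at the reactant end of the path.

B: And with other methods on the same geometries?

A: On the geometries optimised at B3LYP-D3(BJ)/def2-SVP, the saddle point's and those of the minima on both sides, the barrier in electronic energy above the reactant at its lowest located minimum in the gas phase comes to 5.0 kcal/mol at B3LYP-D3(BJ)/def2-SVP, 7.7 kcal/mol at M06-2X/6-311+G(d,p), 8.1 kcal/mol at ωB97X-D/6-311+G(d,p), 8.0 kcal/mol at ωB97X-D/def2-TZVP and 8.6 kcal/mol at ωB97M-V/def2-TZVP.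

B: Counted against the geometry's own level, what are the shifts?

A: In electronic energy in the gas phase, the change from B3LYP-D3(BJ)/def2-SVP to M06-2X/6-311+G(d,p)//B3LYP-D3(BJ)/def2-SVP raises the barrier, counted from the reactant at its lowest located minimum, by 2.7 kcal/mol. Next, in electronic energy in the gas phase, the change from B3LYP-D3(BJ)/def2-SVP to ωB97X-D/6-311+G(d,p)//B3LYP-D3(BJ)/def2-SVP raises the barrier, counted from the reactant at its lowest located minimum, by 3.1 kcal/mol. Then, in electronic energy in the gas phase, the change from B3LYP-D3(BJ)/def2-SVP to ωB97X-D/def2-TZVP//B3LYP-D3(BJ)/def2-SVP raises the barrier, counted from the reactant at its lowest located minimum, by 3.0 kcal/mol.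

B: Where does the step lead?

A: The step ends with a -25.0 kcal/mol reaction energy at ωB97M-V/def2-TZVP//B3LYP-D3(BJ)/def2-SVP in the gas phase, in electronic energy, between the minima at the two ends of the path. The path shows a -24.4 kcal/mol reaction energy at B3LYP-D3(BJ)/def2-SVP in the gas phase, in electronic energy, between the minima at the two ends of the path.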